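`C[C:2]([CH3:6])=[CH:8]/[CH:1]=[N:9]/c1cccc(C#N)c1>>C[C:2](=[CH2:6])/[CH:8]=[CH:1]\[NH:9]c1cccc(C#N)c1`

`C[C:2]([CH3:6])=[CH:8]/[CH:1]=[N:9]/C1CC1>>C[C:2](=[CH2:6])/[CH:8]=[CH:1]\[NH:9]C1CC1`

Each of the two reactions drawn here, read from left to right, is a [1,5] sigmatropic shift of hydrogen from a methyl group, cis to the imine carbon and facing the lone pair of nitrogen, to the nitrogen of a 1-azadiene, giving a dienamine.

The 3-cyanophenyl member and the cyclopropyl member share one reacting chain of five atoms: C6, C2, C8, C1 and N9. Each starting molecule has a carbon-carbon double bond between C2 and C8, and an imine double bond between C1 and N9, with the single bond C8-C1 linking the two. C2 carries two methyl groups. One of them is C6, which supplies the moving hydrogen H6; the other stays a methyl group from start to finish. In both reactions the H6-C6 bond breaks and the H6-N9 bond forms. The drawn double bonds shift along the chain: C6-C2 rises to a double bond, C2-C8 drops to a single bond, C8-C1 rises to a double bond, and C1-N9 drops to a single bond.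

One group is changed, and it sits on N9, directly on the atom that gains the bond to H6. The 3-cyanophenyl member has a benzene ring there, with its cyano group meta to the point of attachment. The cyclopropyl member has a saturated ring of three carbons. Each product is an isomer of its starting molecule: C6 is now a methylene end, and N9 carries the former H6, C1 and the changed group.

A barrier means, for both members, the height above the reactant at its lowest located minimum; the barriers are given in electronic energy, all of them at B3LYP-D3(BJ)/def2-SVP; two barriers that lie 1.0 kcal/mol or less apart count as too close to call; both media use one set of geometries, optimised in the gas phase.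

For the 3-cyanophenyl member the barrier in the gas phase is 25.4 kcal/mol, for the cyclopropyl member it is 28.6 kcal/mol: the 3-cyanophenyl member has the lower barrier, by 3.2 kcal/mol.

In a conductor-like polarizable continuum model of toluene one finds a barrier of 25.5 kcal/mol for the 3-cyanophenyl member and of 29.4 kcal/mol for the cyclopropyl member: the 3-cyanophenyl member has the lower barrier, by 3.9 kcal/mol.

The change from the gas phase to the conductor-like model of toluene moves the 3-cyanophenyl member's barrier by +0.1 kcal/mol and the cyclopropyl member's by +0.8 kcal/mol; with its sign, as the cyclopropyl member's barrier less the 3-cyanophenyl member's, the gap reads +3.2 kcal/mol and then +3.9 kcal/mol: a move of 0.7 kcal/mol.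

Over 163 counted pairs, made of 135 reactions of this class, barriers move by 0.2 kcal/mol in the median, gaps by 0.2 kcal/mol, each taken without its sign; in eight of ten pairs the gap moves by 0.6 kcal/mol at most; where the gap is called in the gas phase, in 91 pairs, the order holds in the conductor-like model of toluene in 86, turns in none and is too close to call in 5; the class's count takes in this pair too.

Turning to a further pair of the class, take the gap in the gas phase as the estimate of the gap in the conductor-like model of toluene, usually to within 0.6 kcal/mol; a barrier by itself moves by 0.2 kcal/mol in the median, no further than a gap (0.2 kcal/mol); none of these numbers says how accurate the continuum model is.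

The gap of this pair moves by 0.7 kcal/mol, which lies beyond the 0.6 kcal/mol that covers eight cases of ten; the order of the two holds, with the 3-cyanophenyl member the lower in the gas phase as in the conductor-like model of toluene.

How often such an estimate holds was counted on some computed cases of the class; for further cases it may hold less often.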